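How high is the barrier for this step, and how long are the two changing bonds at its transition state: `[c:5]1(cncc(-c2ccc(N)cc2)n1)[Cl:3].c1ccc[c:9]([O-:7])c1>>c1(-c2ccc(cc2)N)n[c:5]([O:7][c:9]2ccccc2)cnc1.[Cl-:3]`?

The forecaster thought that the ring nitrogen next to C5 could take up negative charge as the oxygen added, and that this would be the main activation. What happens here is an attack of an anion at an aromatic carbon that bears a halogen. Look at what is drawn: the substrate carries Cl3 on C5, and the phenoxide carries its negative charge on O7. As drawn, C5-O7 forms and C5-Cl3 breaks, and Cl3 appears among the products as chloride.

Now take the remaining reasoning one point at a time. The forecaster judged the ring to be only moderately activated. It reasoned that the second ring nitrogen would help mostly by induction. It also thought that the aminophenyl group would weaken the electrophilicity somewhat. It argued that phenoxide was a delocalized, fairly weak nucleophile, so that the step should not be easy. It assumed that the loss of soft modes would add some free energy to the electronic barrier.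

The same reasoning was carried over to the geometry. The forecaster reasoned that a weak nucleophile would push the transition state toward the adduct. It expected the carbon-oxygen bond to be substantially formed, but stretched well beyond its normal length. It also expected the carbon-chlorine bond to be clearly lengthened, as the ring carbon pyramidalized and charge flowed into the ring and toward chlorine.

Now we can turn to the calculation. Behind the energies and coordinates stands OrbMol v2, which is a neural network potential. Numbers mean gas-phase free energy (298 K and 1 atm, Grimme's treatment of low modes), counted from the complex of both partners, if nothing else is said. The charges and the Wiberg bond orders come from GFN2-xTB.

Your first question was the height of the step, and the answer is a barrier of 10.5 kcal/mol. The blind guess of 16.0 kcal/mol for the barrier ended up 5.5 kcal/mol too high. For the overall energy of the step, the computation finds a -23.8 kcal/mol reaction energy between the minima at either end, with the products still together as one complex. One starting conformer underlies the barrier.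

Your second question concerned the bonds, so take the new one now. The product has C5-O7 measuring 1.36 Å at the product end, and the computed saddle point shows C5-O7 of length 1.79 Å in the transition state. The forecast of 1.85 Å for C5-O7 proved 0.06 Å too long. In that same structure we find C5-O7 with a bond order of 0.48, and beside it C9-O7 with a bond order of 1.19.

That leaves the bond to chlorine. The saddle point shows C5-Cl3 with a bond order of 0.87. The reactant has C5-Cl3 measuring 1.74 Å in the path's first minimum, and the saddle point has C5-Cl3 of length 1.80 Å in the transition structure. The forecast of 2.08 Å for C5-Cl3 ended up 0.28 Å too long. The potential was built to copy ωB97M-V in def2-TZVPD. To match DFT on similar steps, the energy of the saddle point was lowered by three tenths of a kcal/mol.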